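What are these two molecules, and what becomes of them in this step, atom by atom?

Let us start from the drawing: `[CH:9]#[N+:2][CH2-:7].Clc1cccc(C[C:8]#[CH:3])c1>>Clc1cccc(C[C:8]2=[CH:3][CH:9]=[N:2][CH2:7]2)c1`.

As drawn, from left to right, this step is a 1,3-dipolar cycloaddition of a nitrile ylide to an alkyne.

The left side holds two molecules. The ylide, `[CH:9]#[N+:2][CH2-:7]`, is a chain of three heavy atoms. Its end atoms are C9, which bears one hydrogen, and C7, a methylene end with a formal negative charge; the nitrogen between them, N2, has a formal positive charge. The alkyne, `[CH:3]#[C:8]Cc1cccc(Cl)c1`, has its triple bond at the end of its chain: C3 bears one hydrogen, and C8 bears a methylene linker to a benzene ring, with a chlorine meta to that linker.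

The right side holds one molecule, `Clc1cccc(CC2=CC=NC2)c1`, which has no formal charges and contains a five-membered ring.

Two bonds form. C9-C3 is new and joins the two carbons that bear one hydrogen each. C7-C8 is also new and joins the methylene end of the ylide to the alkyne carbon that holds the linker. No bond breaks outright as drawn. C3-C8, a triple bond on the left, is a double bond on the right. The carbon-nitrogen triple bond of the ylide is likewise drawn as a double bond on the right.

Energies, geometries and harmonic frequencies alike come from B3LYP-D3(BJ)/def2-SVP, gas phase; both reaction energies are differences between the separate, relaxed molecules of the two sides, product side less reactant side; throughout this class two molecules become one.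

The electronic reaction energy of this step, -93.3 kcal/mol, becomes -86.9 kcal/mol with zero-point energy: the correction amounts to +6.4 kcal/mol.

Every vibration keeps some energy even at absolute zero, its zero-point energy; two molecules end as one, so free motion has turned into further vibrations, and the product side holds more zero-point energy.

Across all classes, over 22,029 computed steps in which two molecules become one (none larger than 28 non-hydrogen atoms), the median correction is +4.5 kcal/mol, four in five from +3.4 kcal/mol to +5.6 kcal/mol; a step of an unknown class can go by this: add 4.5 kcal/mol to its electronic reaction energy, give or take 1.1 kcal/mol. That margin comes from the classes counted, most of them cycloadditions, and holds less often outside them.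

Set apart as this class, 296 counted steps show a median correction of +5.7 kcal/mol, with +5.4 kcal/mol to +6.4 kcal/mol for four in five; this step lies at the upper end of that range.

On a further step of the class the estimate of the reaction energy with zero-point energy is its electronic reaction energy plus 5.7 kcal/mol, give or take 0.7 kcal/mol, as far as that range reaches from the median; such a margin covers the correction alone and says nothing of how accurate either reaction energy is.

Here the rule by the count of molecules yields -88.8 kcal/mol and the calculation -86.9 kcal/mol: a gap of 1.9 kcal/mol, outside that rule's margin of 1.1 kcal/mol.

The class's rule, worked likewise: -93.3 kcal/mol plus 5.7 kcal/mol gives -87.6 kcal/mol, 0.7 kcal/mol from the computed -86.9 kcal/mol, inside the class's margin of 0.7 kcal/mol; the nearer estimate is the class's.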